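Here is the problem as it is set. You are given the step `C#C[N@H+:6]([O-:2])[CH3:1]>>C#C[NH:6][O:2][CH3:1]`, in which a methyl group bonded to nitrogen in the reactant is bonded to oxygen in the product. How high is the barrier, and what are the two distances from the methyl carbon, C1-N6 and C1-O2, at the transition state? The convention for the answer is this: unless something else is named, an energy here is an electronic energy at B3LYP-D3/TZVP in the gas phase, and a barrier is counted from the reactant as the data set optimised it on its own. The saddle point and the energies, at B3LYP-D3/TZVP, come from the RGD1 data set, which assigned the saddle point to this reaction with a trained classifier and reports no path followed from it at a DFT level; ours, on the data set's geometries, are the bond orders and charges, at B3LYP-D3(BJ)/def2-SVP. The data set lists this step in the opposite direction: the side told here as the reactant is the one that it lists as the product, and the barrier told here is counted from the data set's own energies of the saddle point and of that side.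

Now the solution, and you begin with the drawings. In the reactant `C#C[N@@H+:6]([CH3:1])[O-:2]` the nitrogen N6 carries four things: an ethynyl group, a hydrogen, the methyl carbon C1 and the oxygen O2. N6 is drawn with a positive formal charge and O2 with a negative one. In the product `C#C[NH:6][O:2][CH3:1]` both formal charges are gone, and C1 sits on O2.

Which bonds change? Only two. C1-N6 breaks. C1-O2 forms. The nitrogen-oxygen bond is drawn single on both sides, so you leave it alone. What kind of transition state does that give? C1, N6 and O2 make up a ring of three atoms.

How high would you put the barrier with nothing but the drawings? The forecaster reasoned that a saturated carbon bridging two neighbours should have poor overlap with both. It thought that nothing would stabilise the methyl carbon in the bridging position. The forecaster judged that the ethynyl group would help only slightly, since it should not interact with the migrating carbon directly. It expected the loss of charge separation to release energy, but it reasoned that this would not spare the step a demanding climb.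

For this case the calculation gives a 49.6 kcal/mol barrier in electronic energy at B3LYP-D3/TZVP in the gas phase (above the reactant as the data set optimised it on its own). On the barrier: the blind forecast of 42.0 kcal/mol for the barrier in electronic energy at B3LYP-D3/TZVP in the gas phase (above the reactant as the data set optimised it on its own) was 7.6 kcal/mol too low. What about the energy of the step as a whole? Between the two sides the calculation gives a -26.9 kcal/mol reaction energy in electronic energy at B3LYP-D3/TZVP in the gas phase (between the molecules of the two sides, each as the data set optimised it on its own). For the way back that leaves a reverse barrier of 76.5 kcal/mol in electronic energy at B3LYP-D3/TZVP in the gas phase (above the product as the data set optimised it on its own).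

Now the geometry. Where would you put C1? The forecaster pictured two stretched partial bonds to C1 that should be close to equal. It reasoned that the carbon would lean toward the negatively charged oxygen, so it expected the breaking bond to be the slightly longer of the two.

The saddle point of the calculation shows lengths of 1.85 Å for C1-N6 and 1.94 Å for C1-O2 at the transition state. The guess that the breaking bond would be the longer of the two did not hold. On the breaking bond: the forecast of 2.03 Å for C1-N6 was 0.18 Å too long. On the forming bond: the forecast of 1.97 Å for C1-O2 was 0.03 Å too long, which counts as a hit.

How much bonding do these distances carry? One word on terms is needed: by bond order is meant the Wiberg bond order in the IAO basis, by charge the IAO charge, at B3LYP-D3(BJ)/def2-SVP on the data set's geometries. The calculation gives a C1-N6 bond order of 0.45 at the transition state and a C1-O2 bond order of 0.40. On each bond's share of its change: C1-N6 has made 51% of its change in bond order, and C1-O2 has made 36% of its change in bond order. On the position of the saddle point between the two sides: this is a central transition state.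

And where does the charge sit in the three-membered ring? The calculation finds N6 with a charge of -0.07 e at the transition state, C1 with a charge of -0.15 e and O2 with a charge of -0.54 e.

Answer: a barrier of 49.6 kcal/mol in electronic energy at B3LYP-D3/TZVP in the gas phase (above the reactant as the data set optimised it on its own); C1-N6 at 1.85 Å and C1-O2 at 1.94 Å at the transition state.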